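I begin with the step itself. `[CuH:1]<-1<-2(<-[CH2:2]=[CH:4]2CO[C@H]2[C@@H]3OC4(O[C@@H]3[C@@H](CSc3ncn[nH]3)O2)CCCC4)<-[P](C)(C)CC[P]1(C)C>>[Cu:1]<-1([CH2:2][CH2:4]CO[C@H]2[C@@H]3OC4(O[C@@H]3[C@H](O2)CSc2ncn[nH]2)CCCC4)<-[P](C)(CC[P]1(C)C)C`. As the drawing has it, C4-H1 forms while Cu1-H1 and Cu1-C4 break. What happens here is the shift of a hydride from copper to the inner carbon of a bound alkene. Arrows in the drawing mark ligand atoms that lend electrons to the metal, and neighbouring carbons with arrows are held side-on as one unit.

Now I read the metal. At the start Cu1 carries bis(dimethylphosphino)ethane. Its two phosphorus atoms each carry two methyl groups, and an ethane bridge joins them. That chelate ring includes Cu1. Cu1 also carries H1 and the C2-C4 unit. C2 is the terminal carbon of that alkene, with only hydrogens besides C4. C4 carries an ether arm. The arm leads to a fused ring system with a spiro cyclopentane, and that system ends in a triazole attached through sulfur. I keep my eye on H1, the atom in motion. C2 stays attached to Cu1 through the step.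

I have questions. Which way round does the hydride add? The direction of addition was fixed by the drawing and not chosen by the calculation, and the direction that puts Cu1 on C4 is not part of this account. Does the hydride go for another group of this molecule first? Whether the hydride would take another group of the molecule first was not examined. Which spin state do I assign? All three points were treated as singlets.

I check where my numbers originate. Both energies and geometries rest on OrbMol v2, which is a neural network potential; it was trained to reproduce ωB97M-V/def2-TZVPD, and a small network, taught at that level on copper hydride insertions that leave copper on the inner carbon and on like steps at other metals, but on none that leave copper on the end carbon, corrected both geometries and energies.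

I turn to the shape. Cu1-H1 moves from 1.58 Å at the start to 1.61 Å in the transition state. Cu1-C4 is 2.12 Å at the start and 2.10 Å at the transition state. At the start C4-C2 is 1.37 Å, at the saddle point 1.42 Å. C4-H1 is 1.64 Å in the transition structure. I turn to the energies.

Gas-phase electronic energy is meant, measured from the starting form. The path crosses a saddle point 10.9 kcal/mol above the start. A single initial conformer underlies the barrier. Zero-point energy is not part of the electronic energies, while a hydrogen moves in this step. The step ends 16.5 kcal/mol below its start, and I note an activation barrier of 27.4 kcal/mol for the way back. No bond lengths are given for the end, as too few were checked. The other steps of the cycle were not computed.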